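`CCOC(=O)[C:6]1=[C:7](c2ccccc2)[O:2][C:4](=[O:10])[C:8]1=[O:9]>>CCOC(=O)[C:6]([C:7](c1ccccc1)=[O:2])=[C:8]=[O:9].[C-:4]#[O+:10]`

`Cl[C:6]1=[C:7](c2ccccc2)[O:2][C:4](=[O:10])[C:8]1=[O:9]>>[O+:10]#[C-:4].Cl[C:6]([C:7](c1ccccc1)=[O:2])=[C:8]=[O:9]`

The two reactions drawn here belong to one class: read from left to right, each is a loss of carbon monoxide from a furan-2,3-dione to an alpha-oxoketene.

The single change between the two structures is the group on C6: an ethoxycarbonyl group in the ethoxycarbonyl member, a chlorine atom in the chloro member. All other atoms of the two drawings are the same. Each reactant contains a five-membered ring of four carbons and one oxygen. Around that ring, O2 is bonded to C7, which bears a phenyl group and is double-bonded to C6; C6 is bonded to C8, a carbonyl carbon carrying O9; C8 is bonded to C4, a carbonyl carbon carrying O10; and C4 is bonded to O2. In both reactions two bonds break, O2-C4 and C4-C8, and the ring opens. No bond forms between atoms that were apart. C4-O10 becomes a triple bond. O2-C7 rises to a double bond, C6-C7 drops to a single bond, and C8-C6 rises to a double bond. The changed group sits on C6, an atom joined to C7 and C8 on both sides of the arrow. C6 stands next to C8, which loses its bond to C4. Each reaction gives two products: carbon monoxide, made of C4 and O10, and an open-chain ketene in which C6 keeps its group, C7 is a ketone carbon bearing the phenyl group, and C8 is double-bonded to both C6 and O9.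

No lower barrier is named where the two lie within 1.0 kcal/mol; both members' barriers are counted from the reactant at its lowest located minimum; both levels use one set of geometries, optimised at B3LYP-D3(BJ)/def2-SVP; every barrier below is an electronic energy in the gas phase. For the ethoxycarbonyl member the barrier at M06-2X/def2-TZVP is 29.3 kcal/mol, for the chloro member it is 34.9 kcal/mol; between the two lies a gap of 5.6 kcal/mol, the ethoxycarbonyl member being the lower. At ωB97M-V/def2-TZVP the calculation gives 28.3 kcal/mol for the ethoxycarbonyl member and 33.2 kcal/mol for the chloro member; the gap is 4.9 kcal/mol, and the lower barrier is the ethoxycarbonyl member's. Between M06-2X/def2-TZVP and ωB97M-V/def2-TZVP the two barriers move by -1.0 kcal/mol (the ethoxycarbonyl member) and -1.7 kcal/mol (the chloro member); the chloro member's barrier less the ethoxycarbonyl member's makes a gap of +5.6 kcal/mol before the change and of +4.9 kcal/mol after, a move of 0.7 kcal/mol. Taking the counted pairs of the class together, 345 pairs of 238 reactions, the sizes of the moves have these medians: 1.2 kcal/mol for a barrier, 0.2 kcal/mol for a gap; for eight of ten gaps the move is 0.6 kcal/mol or less; where the gap is called at M06-2X/def2-TZVP, in 196 pairs, the order holds at ωB97M-V/def2-TZVP in 186, turns in none and is too close to call in 10; this pair is one of those counted. Where a further pair of the class comes in, the gap at M06-2X/def2-TZVP stands for the gap at ωB97M-V/def2-TZVP, give or take 0.6 kcal/mol in eight cases of ten; a single barrier is another matter: its median move, 1.2 kcal/mol, is at least twice the gap's, 0.2 kcal/mol; these numbers are on the change of level alone, not on how true either level is. This pair's own move of the gap, 0.7 kcal/mol, lies beyond the 0.6 kcal/mol that covers eight cases of ten; and the order stands: the lower barrier is the ethoxycarbonyl member's at M06-2X/def2-TZVP and at ωB97M-V/def2-TZVP.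

How often such an estimate holds was counted on some computed cases of the class; for further cases it may hold less often.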